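Methyl member: `C=CC[N+:6](=[CH2:1])[O-:2].C[C:5]#[CH:7]>>C=CC[N:6]1[CH2:1][CH:7]=[C:5](C)[O:2]1`

2-pyridyl member: `C=CC[N+:6](=[CH2:1])[O-:2].c1ccc([C:5]#[CH:7])nc1>>C=CC[N:6]1[CH2:1][CH:7]=[C:5](c2ccccn2)[O:2]1`

As drawn, from left to right, either reaction is a 1,3-dipolar cycloaddition of a nitrone to an alkyne.

One difference between the two drawings: the group on C5, a methyl group in the methyl member and a 2-pyridyl group in the 2-pyridyl member, attached through the ring carbon next to the pyridine nitrogen. The nitrone is the same molecule in both. C1 is a methylene end double-bonded to N6, N6 has the positive formal charge and an allyl group, and O2 has the negative formal charge. The alkyne is terminal in both: C7 carries a hydrogen, C5 carries the varied group, and C7-C5 is the triple bond.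

Same bond changes for both members. Two bonds form, C1-C7 and O2-C5, and no drawn bond breaks. C1-N6 drops to a single bond, and C7-C5 ends as a double bond. Note for later: the varied group is directly on C5, an atom that gains a new bond to O2. Each product is a neutral ring of five atoms, running N6, C1, C7, C5, O2 and back to N6. The allyl group stays on N6 with its own double bond untouched, and the varied group stays on C5, the ring carbon next to O2.

Two barriers that lie 1.0 kcal/mol or less apart count as too close to call; both media are asked on one set of geometries, optimised in the gas phase; every barrier below is an electronic energy at B3LYP-D3(BJ)/def2-SVP; for either member a barrier is the height above the separated molecules.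

The methyl member comes to a barrier of 7.7 kcal/mol in the gas phase, the 2-pyridyl member to one of 3.6 kcal/mol; between the two lies a gap of 4.1 kcal/mol, the 2-pyridyl member being the lower.

The barriers in a conductor-like polarizable continuum model of toluene are 9.9 kcal/mol for the methyl member and 5.5 kcal/mol for the 2-pyridyl member; between the two lies a gap of 4.4 kcal/mol, the 2-pyridyl member being the lower.

The barriers move by +2.2 kcal/mol for the methyl member and by +1.9 kcal/mol for the 2-pyridyl member between the gas phase and the conductor-like model of toluene: the gap (the 2-pyridyl member's barrier less the methyl member's) goes from -4.1 kcal/mol to -4.4 kcal/mol and so moves by 0.3 kcal/mol.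

Over 266 counted pairs, made of 274 reactions of this class, barriers move by 2.2 kcal/mol in the median, gaps by 0.2 kcal/mol, each taken without its sign; in eight of ten pairs the gap moves by 0.4 kcal/mol at most; 183 of the pairs have a gap that is called in the gas phase: in the conductor-like model of toluene the order is kept in 173 of these, turned round in none and too close to call in 10; this pair is among those counted.

When a further pair of the class is taken up, the gap in the conductor-like model of toluene is estimated as the gap in the gas phase, plus or minus 0.4 kcal/mol in eight cases of ten; the barriers themselves move at least twice as far: 2.2 kcal/mol in the median against 0.2 kcal/mol; none of these numbers says how accurate the continuum model is.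

With 0.3 kcal/mol, the move of this pair's gap lies within the 0.4 kcal/mol that eight of ten keep; the 2-pyridyl member has the lower barrier in the gas phase and in the conductor-like model of toluene alike: the order holds.

How often such an estimate holds was counted on some computed cases of the class; for further cases it may hold less often.

Outside that comparison, on the same geometries, the more reliable ωB97M-V/def2-TZVP gives gas-phase barriers of 12.3 kcal/mol for the methyl member and 10.8 kcal/mol for the 2-pyridyl member.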